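Look with me at the starting molecule, `C[O:5][C:6](=[O:9])/[C:4](C)=[C:1](\C)N`, and read its groups as they are drawn. C6 is the carbonyl carbon of a methyl ester: it carries the doubly bonded O9 and the methoxy oxygen O5. Next to it stands C4, which bears a methyl group and is doubly bonded to C1. C1 in turn carries a methyl group and an amino group. Now look at the product, `C[O:5][C:1](C)(N)[C:4](C)=[C:6]=[O:9]`. Where has the methoxy group gone? It sits on C1. The C1-O5 bond forms and the C6-O5 bond breaks, both in the same step. C4-C1 drops to a single bond, and C6-C4 rises to a double bond. That leaves C6 doubly bonded to C4 on one side and to O9 on the other, while C1 now holds four single bonds: to its methyl group, to nitrogen, to O5 and to C4.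

What shape does the saddle point take? The reacting atoms form a ring of four atoms there, made up of C1, C4, C6 and O5, with the methoxy oxygen passing from one end of the carbon chain to the other.

You now have two questions in hand. How high is the barrier of this methoxy shift? And how much does the answer move when the same structures are handed to another level? Before any energy, you need the convention: the level is B3LYP-D3(BJ)/def2-SVP in the gas phase and the energies are given in electronic energy, unless something else is named; a barrier is counted from the minimum at the reactant end of the path.

Take the barrier through all four levels in turn: the barrier in electronic energy above the minimum at the reactant end of the path in the gas phase, always with the saddle point and the minima on both sides as optimised at B3LYP-D3(BJ)/def2-SVP, comes to 48.5 kcal/mol at B3LYP-D3(BJ)/def2-SVP, 49.1 kcal/mol at B3LYP/def2-SVP, 52.2 kcal/mol at M06-2X/def2-TZVP and 48.6 kcal/mol at ωB97M-V/def2-TZVP.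

What about the reaction energy? For the geometry's own level the calculation finds a reaction energy of 31.8 kcal/mol in electronic energy between the minima at the two ends of the path at B3LYP-D3(BJ)/def2-SVP in the gas phase. Leave the dispersion term away and you get a reaction energy of 33.2 kcal/mol in electronic energy between the minima at the two ends of the path at B3LYP/def2-SVP//B3LYP-D3(BJ)/def2-SVP in the gas phase. Then comes a reaction energy of 28.3 kcal/mol in electronic energy between the minima at the two ends of the path at M06-2X/def2-TZVP//B3LYP-D3(BJ)/def2-SVP in the gas phase. The fourth entry is a reaction energy of 27.9 kcal/mol in electronic energy between the minima at the two ends of the path at ωB97M-V/def2-TZVP//B3LYP-D3(BJ)/def2-SVP in the gas phase.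

Now back to the barrier and its shifts against the geometry's own level, in the same order. As for dispersion, at B3LYP-D3(BJ)/def2-SVP, in electronic energy, the D3(BJ) dispersion term moves the barrier, counted from the minimum at the reactant end of the path, by 0.6 kcal/mol, which counts as about the same. Next, in electronic energy in the gas phase, the change from B3LYP-D3(BJ)/def2-SVP to M06-2X/def2-TZVP//B3LYP-D3(BJ)/def2-SVP raises the barrier, counted from the minimum at the reactant end of the path, by 3.7 kcal/mol. And for the remaining level, in electronic energy in the gas phase, the change from B3LYP-D3(BJ)/def2-SVP to ωB97M-V/def2-TZVP//B3LYP-D3(BJ)/def2-SVP moves the barrier, counted from the minimum at the reactant end of the path, by 0.2 kcal/mol, which counts as about the same.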